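What is the barrier of the step `[CH:2]#[N+:3][NH-:8].Cc1ccc(C[C:6]#[CH:4])cc1>>Cc1ccc(C[c:6]2[nH:8][n:3][cH:2][cH:4]2)cc1`, how far does it depend on the calculation behind it, and what allowance does a next step of its class need? In `[CH:2]#[N+:3][NH-:8]`, the terminal atom C2 bears one hydrogen and is triply bonded to N3, which carries the formal positive charge; N8, bonded to N3, bears one hydrogen and the formal negative charge. In `[CH:4]#[C:6]Cc1ccc(C)cc1`, C4 and C6 share the triple bond: C4 bears one hydrogen, and C6 bears a methylene group linked to a benzene ring with a methyl group in the para position. As drawn, from left to right, this step is a 1,3-dipolar cycloaddition of a nitrile imine to an alkyne. Two bonds form between the molecules: C2-C4 joins the two hydrogen-bearing carbons, and N8-C6 joins the negatively charged nitrogen to the substituted alkyne carbon. In the product `Cc1ccc(C[c:6]2[cH:4][cH:2][n:3][nH:8]2)cc1`, these two new bonds close a pyrazole ring of five atoms. C2-N3 and C4-C6, triple in the reactants, are now ring bonds, C6 bears the methylene group, N8 bears its hydrogen, and both nitrogens are formally neutral. Counted from the complex of the two partners: electronic energies, gas phase, geometries from B3LYP-D3(BJ)/def2-SVP throughout. Between B3LYP-D3(BJ)/def2-SVP and ωB97M-V/def2-TZVP this step's barrier moves by +1.8 kcal/mol: from 10.9 kcal/mol to 12.7 kcal/mol. In its class 121 steps are computed alike, median move +1.7 kcal/mol; eight of ten of those steps lie between +0.7 kcal/mol and +2.5 kcal/mol: this step lies inside that span. For a next step computed alike expect the barrier at ωB97M-V/def2-TZVP within 1.0 kcal/mol of its barrier at B3LYP-D3(BJ)/def2-SVP plus the class's median: among the steps counted the allowance covered eight of ten or more. This step's own barriers, 10.9 kcal/mol at B3LYP-D3(BJ)/def2-SVP and 12.7 kcal/mol at ωB97M-V/def2-TZVP, differ by 1.8 kcal/mol; after the median is added the sum, 12.6 kcal/mol, stands 0.1 kcal/mol away, within the allowance. This step belongs to the 121 steps counted.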